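`O=[C:5]=[CH:4]F.Fc1cc(F)cc([CH:9]=[O:3])c1>>O=[C:5]1[C@H:4](F)[C@H:9](c2cc(F)cc(F)c2)[O:3]1`

`CC(C)[CH:4]=[C:5]=O.Fc1cc(F)cc([CH:9]=[O:3])c1>>CC(C)[C@H:4]1[C:5](=O)[O:3][C@H:9]1c1cc(F)cc(F)c1`

As drawn, from left to right, either reaction is a [2+2] cycloaddition of a ketene with a carbonyl compound to a beta-lactone.

What stays the same in the fluoro member and the isopropyl member is the aldehyde: a benzene ring with two fluorine atoms meta to a formyl group, whose carbon C9 is double-bonded to O3 and carries one hydrogen. The ketene partner has the same reacting frame in each member: its central carbon C5 is double-bonded to an unlabelled oxygen and to C4, and C4 carries one hydrogen and one substituent.

In each member, C4-C9 forms and C5-O3 forms. C4-C5 drops to a single bond, and C9-O3 drops to a single bond. The atoms of each of these pairs stay joined, and no bond breaks outright.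

The one group that is changed sits on C4, an atom that gains a bond and stands next to C5, which gains one as well. The fluoro member has a fluorine atom there; the isopropyl member has an isopropyl group, joined through its central carbon.

Each product is a beta-lactone, a four-membered ring of C4, C5, O3 and C9. C5 is the carbonyl carbon of the ring and keeps its double bond to the unlabelled oxygen. C9 bears the difluorophenyl group and one hydrogen, and C4 bears one hydrogen and the changed group. Both products are drawn with a defined configuration at C4 and at C9.

At 1.0 kcal/mol or less a gap counts as too close to call; the geometries come from the gas phase for both media; either member's barrier starts from the separated molecules; the barriers are given in electronic energy, all of them at B3LYP-D3(BJ)/def2-SVP.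

In the gas phase, the fluoro member has a barrier of 8.1 kcal/mol and the isopropyl member one of 18.9 kcal/mol; between the two lies a gap of 10.8 kcal/mol, the fluoro member being the lower.

The barriers in a conductor-like polarizable continuum model of toluene are 8.5 kcal/mol for the fluoro member and 19.2 kcal/mol for the isopropyl member; the gap is 10.7 kcal/mol, and the lower barrier is the fluoro member's.

Between the gas phase and the conductor-like model of toluene the two barriers move by +0.4 kcal/mol (the fluoro member) and +0.3 kcal/mol (the isopropyl member); taken as the isopropyl member's barrier less the fluoro member's, the gap is +10.8 kcal/mol in the gas phase and +10.7 kcal/mol in the conductor-like model of toluene, a move of 0.1 kcal/mol.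

Over 458 counted pairs, made of 356 reactions of this class, barriers move by 0.5 kcal/mol in the median, gaps by 0.3 kcal/mol, each taken without its sign; in eight of ten pairs the gap moves by 0.7 kcal/mol at most; the order that is called in the gas phase, in 335 pairs, stands in the conductor-like model of toluene in 318, is turned round in none and is too close to call in 17; this pair is one of those counted.

Should a further pair of this class come up, the gap in the conductor-like model of toluene is estimated as the gap in the gas phase, plus or minus 0.7 kcal/mol in eight cases of ten; a single barrier moves further, though by less than twice as much: 0.5 kcal/mol in the median against 0.3 kcal/mol; these numbers are on the change of medium alone, not on how true the continuum model is.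

For this pair the gap's move is 0.1 kcal/mol: within the 0.7 kcal/mol that covers eight cases of ten; the pair's order holds: the fluoro member has the lower barrier in the gas phase and in the conductor-like model of toluene.

How often such an estimate holds was counted on some computed cases of the class; for further cases it may hold less often.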